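`C=CC[N+:2](=[CH2:8])[O-:7].c1cncc([C:1]#[CH:5])c1`

What can be trusted before any calculation? Only the drawings, and they come first. The nitrone `C=CC[N+:2](=[CH2:8])[O-:7]` brings three reacting atoms: O7, N2 and C8. N2 carries the allyl group and the formal positive charge, O7 carries the formal negative charge, and C8 is a methylene end with two hydrogens. Its partner is a terminal alkyne with two reacting atoms, C5 and C1. C5 carries one hydrogen. C1 carries the group that varies, and that is the one place where the four members differ. The nitrone stays the same in all of them.

What must happen to these atoms? For the 3-pyridyl member the whole change is `C=CC[N+:2](=[CH2:8])[O-:7].c1cncc([C:1]#[CH:5])c1>>C=CC[N:2]1[CH2:8][CH:5]=[C:1](c2cccnc2)[O:7]1`. Two bonds form, C8-C5 and O7-C1. C8-N2 drops to a single bond. C5-C1, drawn as a triple bond in the alkyne, is drawn as a double bond in the product `C=CCN1CC=C(c2cccnc2)O1`. At the transition state the reacting atoms form a ring of five atoms, and each of the four members has that ring size.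

Which partners are being compared? The alkynes are `[CH:5]#[C:1]c1cccnc1` for 3-pyridyl, `[CH:5]#[C:1]CC` for ethyl, `[CH:5]#[C:1]C` for methyl and `[CH:5]#[C:1]Br` for bromo. As drawn, they fall into three groups. In the ethyl and methyl members a saturated carbon chain is joined to C1, of two carbons and of one. In the 3-pyridyl member C1 is joined to a carbon of a six-membered ring that holds one nitrogen, and that nitrogen is not next to the carbon bearing the alkyne. In the bromo member a halogen atom sits directly on C1. In every member the varied group stands on the atom that takes up O7, and C5 keeps its hydrogen.

What might be said about the barriers from the structures alone? The forecaster reasoned that the single group on C1 would decide their order. It thought that a lowered and polarized pi system in the alkyne would improve the orbital match with the nitrone. The forecaster reasoned that the 3-pyridyl group would pull electron density from the triple bond and would delocalize whatever developed on C1. The forecaster expected that this member would have the lowest barrier. The forecaster thought that the bromo group would polarize the triple bond strongly and would lower its acceptor level. The forecaster expected that the bromo member would come second. The forecaster argued that the two alkyl groups would donate electron density and would make the orbital match poorer. The forecaster expected that the methyl and ethyl members would have the highest barriers. It reasoned that ethyl would donate slightly more than methyl, and it expected that the ethyl member would stand marginally above the methyl member.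

A sceptic now wants heights, and heights need a convention. For everything that comes next, the level is ωB97M-V/def2-TZVP//B3LYP-D3(BJ)/def2-SVP in the gas phase and the energies are given in electronic energy, unless something else is named; a barrier is counted from the separated molecules.

As to the sequence of the four barriers, the blind forecast that the barriers would rise in the order the 3-pyridyl member, the bromo member, the methyl member and the ethyl member stays open: the calculation does not settle it: in rising order of the barrier in electronic energy above the separated molecules at ωB97M-V/def2-TZVP//B3LYP-D3(BJ)/def2-SVP in the gas phase: the bromo member, 11.3 kcal/mol, and the 3-pyridyl member, 11.7 kcal/mol, and the ethyl member, 11.8 kcal/mol, and the methyl member, 12.3 kcal/mol, about the same. How wide is the whole spread? The calculation arrives at a range of 1.0 kcal/mol between the lowest and the highest value of the barrier in electronic energy above the separated molecules at ωB97M-V/def2-TZVP//B3LYP-D3(BJ)/def2-SVP in the gas phase in the series.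

Does that spread depend on the method behind the energies? The method that produced the geometries supplies its own values, starting with a barrier for the 3-pyridyl member of 6.1 kcal/mol in electronic energy above the separated molecules at B3LYP-D3(BJ)/def2-SVP in the gas phase. Beside it stands a barrier for the ethyl member of 7.1 kcal/mol in electronic energy above the separated molecules at B3LYP-D3(BJ)/def2-SVP in the gas phase. Then comes a barrier for the methyl member of 7.7 kcal/mol in electronic energy above the separated molecules at B3LYP-D3(BJ)/def2-SVP in the gas phase. The fourth value is a barrier for the bromo member of 7.1 kcal/mol in electronic energy above the separated molecules at B3LYP-D3(BJ)/def2-SVP in the gas phase. The same method gives a range of 1.6 kcal/mol between the lowest and the highest value of the barrier in electronic energy above the separated molecules at B3LYP-D3(BJ)/def2-SVP in the gas phase in the series.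

What else changes from one member to the next? One quantity at a time, and the overall energy change of the ring closure comes first. For the four ring closures, in rising order of the reaction energy in electronic energy between the separate, relaxed molecules of the two sides at ωB97M-V/def2-TZVP//B3LYP-D3(BJ)/def2-SVP in the gas phase: the bromo member, -56.3 kcal/mol; the methyl member, -52.6 kcal/mol, and the 3-pyridyl member, -52.5 kcal/mol, and the ethyl member, -52.4 kcal/mol, about the same.

What about the transition states themselves? The two new bonds are the places to measure, each in turn. Starting with the bond at the terminal carbon, in rising order of the length of C8-C5 at the transition state: the 3-pyridyl member, 2.14 Å; the methyl member, 2.18 Å, and the ethyl member, 2.19 Å, about the same; the bromo member, 2.26 Å. At the other new bond, in rising order of the length of O7-C1 at the transition state: the bromo member, 2.17 Å, and the ethyl member, 2.19 Å, and the methyl member, 2.19 Å, about the same; the 3-pyridyl member, 2.24 Å.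

Lengths are one measure, and bond orders are another, which needs a definition before use. Here, by bond order is meant the Wiberg bond order in the IAO basis, at B3LYP-D3(BJ)/def2-SVP. How far has each reaction come at its saddle point? The transition state is early in all four members. Member by member, on average the two forming bonds stand at 30% of their change in bond order at the transition state of the 3-pyridyl member, and on average the two forming bonds stand at 30% of their change in bond order at the transition state of the ethyl member. In the same terms, on average the two forming bonds stand at 30% of their change in bond order at the transition state of the methyl member, while on average the two forming bonds stand at 28% of their change in bond order at the transition state of the bromo member.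

One question remains for the two new bonds: how evenly do they change on the way to the saddle point? In rising order of the synchronicity at the transition state: the 3-pyridyl member, 0.80; the methyl member, 0.86, and the ethyl member, 0.87, and the bromo member, 0.91, about the same.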